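Notes for later, on one saddle point and the several numbers called its barrier: `O=[N+]([O-])c1cccc(-c2cc[c:6](-[c:2]3[n:1][o:4][c:8](=O)[o:3]3)cc2)c1>>O=[C:8]=[O:4].O=[N+]([O-])c1cccc(-c2cc[c:6]([N:1]=[C:2]=[O:3])cc2)c1`. C6-N1 forms, and C6-C2, N1-O4 and C8-O3 break. Reading the left side: a five-membered ring of C2, N1, O4, C8 and O3, with a carbonyl oxygen on C8 and a benzene ring attached to C2 through C6. That benzene ring carries a second one, and the nitro group on the second ring is drawn alike on both sides. On the right side C6 is bonded to N1, the ring is gone, and C8 has left with O4 and its carbonyl oxygen as carbon dioxide. C2-O3 rises to a double bond. O4-C8 rises to a double bond as well. So the aryl carbon changes partner, from C2 to N1, while the ring comes apart into two molecules.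

The step drawn here, read from left to right, is a loss of carbon dioxide from a dioxazolone to an isocyanate (the Lossen type).

How high is the saddle point between these two ends? Which energy, which zero, which level and which medium stand behind that number? How far does it move when the level changes on the same structures, and when a solvent continuum is added? Where does the step end?

Convention for everything below: what follows is electronic energy at ωB97M-V/def2-TZVP on geometries from B3LYP-D3(BJ)/def2-SVP in the gas phase wherever nothing else is named, with each barrier counted from the reactant at its lowest located minimum. The saddle point of the drawn step stands at a barrier of 45.0 kcal/mol in electronic energy above the reactant at its lowest located minimum at ωB97M-V/def2-TZVP//B3LYP-D3(BJ)/def2-SVP in the gas phase.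

Now hold the structures fixed and change only the level. Keeping the structures of the saddle point and of the minima on both sides as B3LYP-D3(BJ)/def2-SVP gave them, the barrier in electronic energy above the reactant at its lowest located minimum in the gas phase is 42.3 kcal/mol at B3LYP-D3(BJ)/def2-SVP, 49.5 kcal/mol at ωB97X-D/def2-SVP, 45.9 kcal/mol at ωB97X-D/def2-TZVP and 45.0 kcal/mol at ωB97M-V/def2-TZVP. Set against the structures' own level, two shifts deserve a line each. In electronic energy in the gas phase, the change from B3LYP-D3(BJ)/def2-SVP to ωB97X-D/def2-SVP//B3LYP-D3(BJ)/def2-SVP raises the barrier, counted from the reactant at its lowest located minimum, by 7.1 kcal/mol. In electronic energy in the gas phase, the change from B3LYP-D3(BJ)/def2-SVP to ωB97X-D/def2-TZVP//B3LYP-D3(BJ)/def2-SVP raises the barrier, counted from the reactant at its lowest located minimum, by 3.6 kcal/mol.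

Solvent comes last. For the first solvent, going from the gas phase to a conductor-like polarizable continuum model of acetonitrile at B3LYP-D3(BJ)/def2-SVP, in electronic energy, moves the barrier, counted from the reactant at its lowest located minimum, by 0.7 kcal/mol, which counts as about the same. With its second model, going from the gas phase to the SMD (solvation model based on density) continuum model of acetonitrile at B3LYP-D3(BJ)/def2-SVP, in electronic energy, moves the barrier, counted from the reactant at its lowest located minimum, by 0.9 kcal/mol, which counts as about the same. For the other solvent, going from the gas phase to a conductor-like polarizable continuum model of toluene at B3LYP-D3(BJ)/def2-SVP, in electronic energy, moves the barrier, counted from the reactant at its lowest located minimum, by 0.4 kcal/mol, which counts as about the same. With its second model, going from the gas phase to the SMD (solvation model based on density) continuum model of toluene at B3LYP-D3(BJ)/def2-SVP, in electronic energy, moves the barrier, counted from the reactant at its lowest located minimum, by 0.3 kcal/mol, which counts as about the same.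

That leaves the end of the step, carbon dioxide `O=C=O` and the isocyanate `O=C=Nc1ccc(-c2cccc([N+](=O)[O-])c2)cc1`. The step has a reaction energy of -46.2 kcal/mol in electronic energy between the minima at the two ends of the path at B3LYP-D3(BJ)/def2-SVP in the gas phase. The step has a reaction energy of -41.3 kcal/mol in electronic energy between the minima at the two ends of the path at ωB97M-V/def2-TZVP//B3LYP-D3(BJ)/def2-SVP in the gas phase.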